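Reading `C=[CH:5][NH:8]/[N:3]=[CH:2]\N>>C=[CH:5][N:3]([CH:2]=[NH2+])[NH-:8]` as someone who makes molecules, I start with the bond ledger: C5-N3 forms and N8-C5 breaks. The vinyl group is attached through C5 to N8 in the reactant and to N3 in the product, and the two nitrogens stay bonded to each other. C2-N3 drops to a single bond, and the bond from C2 to its amino nitrogen rises to a double bond. No hydrogen changes place: N8 keeps its hydrogen, C2 keeps its own, and the amino nitrogen on C2 keeps both of its. The reactant is drawn with no formal charges, whereas the product is drawn with a minus on N8 and a plus on the outer nitrogen attached to C2. No ring appears on either side.

How high is the saddle point for this shift? How far does that number depend on the level used? And what separates the two ends of the path at each level? To me a barrier is a number with a level attached, so each one needs its name beside it.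

The saddle point and the minima on both sides were optimised at B3LYP-D3(BJ)/def2-SVP. Three other levels then take those same optimised structures as single points. The level is B3LYP-D3(BJ)/def2-SVP in the gas phase and the energies are given in electronic energy, unless something else is named; a barrier is counted from the minimum at the reactant end of the path. The vinyl shift comes with a 68.2 kcal/mol barrier in electronic energy above the minimum at the reactant end of the path at B3LYP-D3(BJ)/def2-SVP in the gas phase.

The first single point, which keeps the basis set of the optimisation, gives a 67.9 kcal/mol barrier in electronic energy above the minimum at the reactant end of the path at B3LYP/def2-SVP//B3LYP-D3(BJ)/def2-SVP in the gas phase. The second, with a new functional and a new basis set, returns a 68.9 kcal/mol barrier in electronic energy above the minimum at the reactant end of the path at M06-2X/def2-TZVP//B3LYP-D3(BJ)/def2-SVP in the gas phase. The third, on that same new basis set, stands at a 69.7 kcal/mol barrier in electronic energy above the minimum at the reactant end of the path at ωB97M-V/def2-TZVP//B3LYP-D3(BJ)/def2-SVP in the gas phase.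

Now the other end of the path. The step carries a reaction energy of 26.4 kcal/mol in electronic energy between the minima at the two ends of the path at B3LYP-D3(BJ)/def2-SVP in the gas phase. The first single point returns a reaction energy of 26.7 kcal/mol in electronic energy between the minima at the two ends of the path at B3LYP/def2-SVP//B3LYP-D3(BJ)/def2-SVP in the gas phase. The second has a reaction energy of 26.7 kcal/mol in electronic energy between the minima at the two ends of the path at M06-2X/def2-TZVP//B3LYP-D3(BJ)/def2-SVP in the gas phase, and the third has a reaction energy of 27.2 kcal/mol in electronic energy between the minima at the two ends of the path at ωB97M-V/def2-TZVP//B3LYP-D3(BJ)/def2-SVP in the gas phase.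

Back to the barrier, with each single point set against the level of the optimisation, in the same order as above. For the first single point, in electronic energy in the gas phase, the change from B3LYP-D3(BJ)/def2-SVP to B3LYP/def2-SVP//B3LYP-D3(BJ)/def2-SVP moves the barrier, counted from the minimum at the reactant end of the path, by 0.3 kcal/mol, which counts as about the same. For the second, in electronic energy in the gas phase, the change from B3LYP-D3(BJ)/def2-SVP to M06-2X/def2-TZVP//B3LYP-D3(BJ)/def2-SVP moves the barrier, counted from the minimum at the reactant end of the path, by 0.7 kcal/mol, which counts as about the same. For the third, in electronic energy in the gas phase, the change from B3LYP-D3(BJ)/def2-SVP to ωB97M-V/def2-TZVP//B3LYP-D3(BJ)/def2-SVP raises the barrier, counted from the minimum at the reactant end of the path, by 1.5 kcal/mol.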